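Shown `c1ncc(C(O)=O)c(N)c1NC(C[C@H](C)NC(=O)[C@H](C1CCCCC1)[NH2+:10][C@@:4]([O-:11])(OC(C)(C)C)Oc1ccccc1)=O.c1ccc[nH:1][c:9]1=[O:8]>>C1CCCCC1[C@@H](C(N[C@@H](C)CC(Nc1cncc(C(O)=O)c1N)=O)=O)[NH:10][C@@:4]([OH:11])(OC(C)(C)C)Oc1ccccc1.[OH:8][c:9]1cccc[n:1]1`, the forecaster thought the pyridone would work on both ends of the adduct at once. The step is a proton relay by way of 2-pyridone which converts a zwitterionic tetrahedral adduct into the neutral one.

What can be read from the drawing alone? In the substrate, N10 carries a formal positive charge and H10, while O11 carries a formal negative charge. C4 bears O11, N10, a phenoxy group and a tert-butoxy group. In the pyridone, N1 carries H1 and C9 carries O8. The drawing demands four changes at hydrogen: O11-H1 and H10-O8 form, while N10-H10 and N1-H1 break. What has to be known beyond that? Three things: the height of the barrier, the length of O11-H1 in the transition structure and the length of H10-O8 there.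

The forecaster reasoned that the charge-separated adduct should be badly unstabilised in the gas phase. It expected the removal of the charges to be strongly downhill. It judged that the oxyanion should be by far the strongest base present. It also reasoned that the substituents on C4 should acidify the ammonium. The forecaster assumed that the pyridone would span N10 and O11 with little heavy-atom reorganisation. It guessed a figure for the free energy barrier with the zero-point motion of the two moving protons included.

On the two protons, the forecaster expected H1 to move first towards the oxyanion. It thought H1 would be nearly transferred to O11 at the saddle point. The forecaster reasoned that H10 should stay behind because O8 should become strongly basic only after N1 had lost its proton. H10 should sit mostly on N10, and H10-O8 should be a weak contact short of a bond.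

Now for what can be tested. Behind energies and structures stands the neural network potential OrbMol v2. Values are gas-phase free energy (298 K and 1 atm, Grimme's treatment of low modes), counted from the minimum at the start of the path; in that minimum the molecules lie together as one complex.

What is the barrier? The calculation arrives at a barrier that comes to 1.3 kcal/mol. The blind forecast of 3.0 kcal/mol for the barrier lies 1.7 kcal/mol over the calculated value. The start is one located arrangement of the partners, in one conformer, which need not be the lowest.

How do the two sides of the step compare? The step comes with a -2.8 kcal/mol reaction energy between the two end minima, with the products still together as one complex.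

Where does H1 stand? The pyridone brings N1-H1 measuring 1.05 Å at the start of the path, and the saddle point shows an N1-H1 separation of 1.30 Å at the transition state. On the oxygen side, the computed saddle point shows O11-H1 measuring 1.18 Å at the saddle. The forecast of 1.10 Å for O11-H1 is 0.08 Å shorter than the calculated value. The product has O11-H1 at 1.00 Å at the product end of the path.

A length alone leaves open how much bonding each pair of atoms shares. Wiberg bond orders are those of GFN2-xTB. For H1, the saddle point has O11-H1 with a bond order of 0.46 at the transition state and N1-H1 with a bond order of 0.41. For H10, it has N10-H10 with a bond order of 0.53 and H10-O8 with a bond order of 0.35. What of the heavy atoms? Two of their bonds carry numbers, with C4-O11 with a bond order of 1.13 and O8-C9 with a bond order of 1.30.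

That leaves the lengths around H10. The substrate has an N10-H10 distance of 1.05 Å at the path's start, and the saddle point shows an N10-H10 distance of 1.21 Å at the saddle point. The hydroxypyridine product has H10-O8 measuring 0.99 Å at the end of the path, and the saddle point has an H10-O8 separation of 1.30 Å at the saddle. The forecast of 1.45 Å for H10-O8 is 0.15 Å longer than the calculated value. The potential mimics ωB97M-V in def2-TZVPD. The energy of the saddle point was lowered by three tenths of a kcal/mol, a shift fitted to DFT on steps of this kind. A hydrogen bond that is not drawn joins a hydrogen on nitrogen of the substrate to O8 at the start and at the transition state.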